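Two bonds form in `[N-:5]=[N+:7]=[O:8].COC[CH:2]=[CH2:9]>>COC[C@@H:2]1[O:8][N:7]=[N:5][CH2:9]1`: O8-C2 and N5-C9. No bond is drawn as broken outright; O8-N7 drops to a single bond and C2-C9 drops to a single bond. C2 bears the methoxymethyl group, C9 is a methylene end, and O8 and N5 are the two ends of the three-atom chain N5, N7, O8. As drawn, from left to right, this step is a 1,3-dipolar cycloaddition of nitrous oxide to an alkene. At the saddle point the reacting atoms O8, N7, N5, C9 and C2 form a ring of five atoms.

That saddle point and the minima on both sides were optimised at B3LYP-D3(BJ)/def2-SVP, and every other level named below is a single point on those structures. What has to be known before anyone quotes a barrier? How high does the saddle point stand over the two separate molecules? What is the reaction energy? And what does each level give for each of these numbers?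

Unless something else is named, an energy here is an electronic energy at B3LYP-D3(BJ)/def2-SVP in the gas phase and a barrier is counted from the separated molecules. A sceptic starts from the optimised structures themselves, which give a barrier of 23.2 kcal/mol above the separated molecules, in electronic energy at B3LYP-D3(BJ)/def2-SVP in the gas phase. Beside that stands a -10.0 kcal/mol reaction energy between the separate, relaxed molecules of the two sides, in electronic energy at B3LYP-D3(BJ)/def2-SVP in the gas phase.

What part does the dispersion term play in that barrier? At B3LYP-D3(BJ)/def2-SVP, in electronic energy, the D3(BJ) dispersion term lowers the barrier, counted from the separated molecules, by 4.8 kcal/mol. The next thing to ask for is the value with that term switched off. That single point has a barrier of 28.0 kcal/mol above the separated molecules, in electronic energy at B3LYP/def2-SVP//B3LYP-D3(BJ)/def2-SVP in the gas phase. For the two sides, it has a -6.3 kcal/mol reaction energy between the separate, relaxed molecules of the two sides, in electronic energy at B3LYP/def2-SVP//B3LYP-D3(BJ)/def2-SVP in the gas phase.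

Next comes a level that keeps the basis set of the optimisation and changes the functional. Its single point puts the step at a barrier of 23.7 kcal/mol above the separated molecules, in electronic energy at PBE0-D3(BJ)/def2-SVP//B3LYP-D3(BJ)/def2-SVP in the gas phase. What of the two sides? They stand at a -14.8 kcal/mol reaction energy between the separate, relaxed molecules of the two sides, in electronic energy at PBE0-D3(BJ)/def2-SVP//B3LYP-D3(BJ)/def2-SVP in the gas phase. Set against the starting level, going from B3LYP-D3(BJ)/def2-SVP to PBE0-D3(BJ)/def2-SVP//B3LYP-D3(BJ)/def2-SVP, in electronic energy in the gas phase, moves the barrier, counted from the separated molecules, by 0.5 kcal/mol: the two values count as about the same.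

Two levels remain, and each changes both the functional and the basis set. Take ωB97M-V/def2-TZVP now. Here the step has a barrier of 28.4 kcal/mol above the separated molecules, in electronic energy at ωB97M-V/def2-TZVP//B3LYP-D3(BJ)/def2-SVP in the gas phase. The two sides show a -14.3 kcal/mol reaction energy between the separate, relaxed molecules of the two sides, in electronic energy at ωB97M-V/def2-TZVP//B3LYP-D3(BJ)/def2-SVP in the gas phase. Against the starting level, going from B3LYP-D3(BJ)/def2-SVP to ωB97M-V/def2-TZVP//B3LYP-D3(BJ)/def2-SVP, in electronic energy in the gas phase, raises the barrier, counted from the separated molecules, by 5.2 kcal/mol.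

The remaining level is ωB97X-D/6-311+G(d,p). The step here has a barrier of 27.5 kcal/mol above the separated molecules, in electronic energy at ωB97X-D/6-311+G(d,p)//B3LYP-D3(BJ)/def2-SVP in the gas phase. Its two sides show a -13.2 kcal/mol reaction energy between the separate, relaxed molecules of the two sides, in electronic energy at ωB97X-D/6-311+G(d,p)//B3LYP-D3(BJ)/def2-SVP in the gas phase. The same question of the shift gets its number once more: going from B3LYP-D3(BJ)/def2-SVP to ωB97X-D/6-311+G(d,p)//B3LYP-D3(BJ)/def2-SVP, in electronic energy in the gas phase, raises the barrier, counted from the separated molecules, by 4.3 kcal/mol.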